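`C[Si](C)(C)O[C@@H:6]1[CH:2]=[CH:5][C:8]1=O>>C[Si](C)(C)O/[CH:6]=[CH:2]\[CH:5]=[C:8]=O`

`C[Si](C)(C)C[C@@H:6]1[CH:2]=[CH:5][C:8]1=O>>C[Si](C)(C)C/[CH:6]=[CH:2]\[CH:5]=[C:8]=O`

Each of the two reactions drawn here, read from left to right, is an electrocyclic ring opening of a cyclobutenone to a vinylketene.

The trimethylsiloxy member and the (trimethylsilyl)methyl member start from one shared core: a four-membered carbon ring that holds a ketone and one ring double bond. The labels run alike in both molecules. C8 is the carbonyl carbon, C5 and C2 are the alkene carbons, and C6 is the saturated ring carbon joined to C2 and C8. In both reactions the ring opens at C8-C6, which breaks, and no bond forms. C2-C6 rises to a double bond, C5-C2 drops to a single bond, and C8-C5 rises to a double bond. The one group that is changed sits on C6, which is one end of the bond that breaks. In the trimethylsiloxy member, C6 carries an oxygen bonded to a silicon with three methyl groups. In the (trimethylsilyl)methyl member, a methylene carbon stands in the place of that oxygen and bears the same trimethylsilyl unit. Each product is an open-chain vinylketene, with the ketene unit at C5, C8 and the oxygen, and with C6 still bearing its group and its hydrogen.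

No lower barrier is named where the two lie within 1.0 kcal/mol; one set of geometries, from B3LYP-D3(BJ)/def2-SVP, serves both levels; every barrier below is an electronic energy in the gas phase; a barrier means, for both members, the height above the reactant at its lowest located minimum.

At B3LYP-D3(BJ)/def2-SVP one finds a barrier of 34.1 kcal/mol for the trimethylsiloxy member and of 30.5 kcal/mol for the (trimethylsilyl)methyl member; the gap is 3.6 kcal/mol, and the lower barrier is the (trimethylsilyl)methyl member's.

The trimethylsiloxy member comes to a barrier of 37.8 kcal/mol at ωB97M-V/def2-TZVP, the (trimethylsilyl)methyl member to one of 32.9 kcal/mol; the gap is 4.9 kcal/mol, and the lower barrier is the (trimethylsilyl)methyl member's.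

From B3LYP-D3(BJ)/def2-SVP to ωB97M-V/def2-TZVP the trimethylsiloxy member's barrier moves by +3.7 kcal/mol and the (trimethylsilyl)methyl member's by +2.4 kcal/mol; the gap, the (trimethylsilyl)methyl member's barrier less the trimethylsiloxy member's, goes from -3.6 kcal/mol to -4.9 kcal/mol: a move of 1.3 kcal/mol.

Across 350 counted pairs of 307 reactions in this class, 3.1 kcal/mol is the median size of a barrier's move and 0.5 kcal/mol that of a gap's; eight of ten gaps move by 0.9 kcal/mol or less; counted over the 237 pairs whose gap is called at B3LYP-D3(BJ)/def2-SVP: the same order at ωB97M-V/def2-TZVP in 192, the other order in none, too close to call in 45; the count holds this pair too.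

Turning to a further pair of the class, the gap at B3LYP-D3(BJ)/def2-SVP stands for the gap at ωB97M-V/def2-TZVP, give or take 0.9 kcal/mol in eight cases of ten; the barriers themselves move at least twice as far: 3.1 kcal/mol in the median against 0.5 kcal/mol; none of these numbers says how accurate either level is.

Here the gap moves by 1.3 kcal/mol and so lies beyond the 0.9 kcal/mol that eight of ten keep; the (trimethylsilyl)methyl member has the lower barrier at B3LYP-D3(BJ)/def2-SVP and at ωB97M-V/def2-TZVP alike: the order holds.

How often such an estimate holds was counted on some computed cases of the class; for further cases it may hold less often.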